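`C1CC([C:7]#[N+:6][S-:5])C1.FC(F)(F)[C:3]#[CH:4]`

Only the group on C7 differs between the two reactions. In `[S-][N+]#CC1CCC1` that carbon carries a cyclobutyl ring, and in `Fc1ccccc1C#[N+][S-]` it carries a 2-fluorophenyl ring, with fluorine on the ring carbon next to the point of attachment. The partner in both cases is `[CH:4]#[C:3]C(F)(F)F`, an alkyne with a trifluoromethyl group on C3 and a hydrogen on C4. For the cyclobutyl member the whole reaction reads `C1CC([C:7]#[N+:6][S-:5])C1.FC(F)(F)[C:3]#[CH:4]>>FC(F)(F)[c:3]1[c:7](C2CCC2)[n:6][s:5][cH:4]1`. C7 is bonded to N6, and N6 to S5. Two new bonds form, C7-C3 and S5-C4. Each drawn product is a five-membered ring holding one sulfur and one nitrogen. The varied group stands directly on C7, an atom that gains a bond in this step. S5, the sulfur end of the same unit, takes the other new bond and lies two bonds from C7.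

Several questions are open. How does the barrier respond to the exchange of groups? At the transition state, what becomes of the new bond at C7, and what of S5-C4 at the sulfur end? And where does each reaction end?

For the energies that follow, the level is ωB97M-V/def2-TZVP//B3LYP-D3(BJ)/def2-SVP in the gas phase and the energies are given in electronic energy, unless something else is named; a barrier is counted from the separated molecules. In the calculation, from the 2-fluorophenyl member to the cyclobutyl member the barrier in electronic energy above the separated molecules at ωB97M-V/def2-TZVP//B3LYP-D3(BJ)/def2-SVP in the gas phase goes down by 1.1 kcal/mol, from 6.3 kcal/mol to 5.2 kcal/mol.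

Now to the saddle points. For any word on how far a bond has come, bond orders are Wiberg bond orders in the IAO basis, at B3LYP-D3(BJ)/def2-SVP. On the position along the path, the transition state is early in both members. The bond to inspect now is C7-C3, at the carbon that carries the varied group, and then S5-C4 in the same structures. The optimised 2-fluorophenyl structure has 2.41 Å for C7-C3 and 2.61 Å for S5-C4 at the transition state of the 2-fluorophenyl member, and the optimised cyclobutyl structure has 2.42 Å for C7-C3 and 2.65 Å for S5-C4 at the transition state of the cyclobutyl member. Read across the two members, the two members are about the same in the C7-C3 distance, the mean share of their change in bond order that the two forming bonds have made and the synchronicity, all at the transition state. That leaves the bond at the sulfur end for a direct comparison. Here S5-C4 at the transition state of the cyclobutyl member, 2.65 Å, is longer than that bond at the transition state of the 2-fluorophenyl member, 2.61 Å.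

The step closes the five-membered ring in both members, and its end point can be compared as well. For the end of the step, the reaction energy in electronic energy between the separate, relaxed molecules of the two sides at ωB97M-V/def2-TZVP//B3LYP-D3(BJ)/def2-SVP in the gas phase for the cyclobutyl member, -92.7 kcal/mol, is lower than that for the 2-fluorophenyl member, -91.6 kcal/mol.

One last question concerns the barrier itself: how far does the effect of the group hang on the method? The barrier in electronic energy above the separated molecules at B3LYP-D3(BJ)/def2-SVP in the gas phase for the cyclobutyl member, 0.2 kcal/mol, is lower than that for the 2-fluorophenyl member, 2.8 kcal/mol.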